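`FC(F)c1cccc[n:4]1.Clc1ccc([C:7](=[O:8])[O:5][OH:1])cc1`

What sits where? N4 is the ring nitrogen of a pyridine. The ring carbon next to N4 carries a difluoromethyl group. O1 is the outer oxygen of a peroxy group. O1 bears H1 and is joined to O5. O5 sits on C7, and C7 also carries O8 as a carbonyl oxygen. C7 is attached to a benzene ring, with a chlorine para to C7. Now I write the step down: `FC(F)c1cccc[n:4]1.Clc1ccc([C:7](=[O:8])[O:5][OH:1])cc1>>FC(F)c1cccc[n+:4]1[O-:1].Clc1ccc([C:7]([OH:8])=[O:5])cc1`

The step drawn here, read from left to right, is an oxidation of a pyridine at nitrogen to its N-oxide by a peracid.

I read the changes off the drawing. N4-O1 forms. H1-O8 forms. O1-H1 breaks. O1-O5 breaks. So O1 moves over to N4, and H1 moves over to O8.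

I take the forecaster's reasoning next. The forecaster reasoned that the lone pair on N4 would attack O1. It reasoned that a weak O1-O5 bond would make O1 electrophilic. The forecaster assumed that the chlorine would lower the barrier a little. It assumed that the difluoromethyl group would make N4 a poorer nucleophile and raise the barrier. The forecaster judged that a balance of these two would give its barrier. On timing, the forecaster reasoned that N4-O1 would change before O1-H1. It expected H1 to stay on O1 up to the saddle point. The forecaster concluded that the path would run in two stages through one transition state. It argued that a deactivated nitrogen would make that transition state central.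

Now I go to the calculation and walk the path. For the bonds, the bond orders are of Wiberg's kind, in the IAO basis and the charges are IAO charges. For the energies, barriers are counted from the complex of the two partners; unless something else is named they are given in electronic energy, in the gas phase, at B3LYP-D3(BJ)/def2-SVP.

Where does the transition state lie? The transition state comes at 46% of the stretch of the path in which the bonds change. I watch N4, O1, O5 and H1 at that point. At 46% of the stretch of the path in which the bonds change the electronic energy at B3LYP-D3(BJ)/def2-SVP in the gas phase is 25.2 kcal/mol above the complex of the two partners, with N4-O1 at 1.82 Å (bond order 0.49), H1-O8 at 1.57 Å (0.18), O1-H1 at 1.02 Å (0.68), O1-O5 at 1.89 Å (0.45).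

Which bond has moved on there, N4-O1 or O1-O5? At the transition state, N4-O1 is less advanced than O1-O5. The blind forecast that the transition state would be central does not hold: the four forming and breaking bonds have made 30% of their change in bond order at the transition state, on average: by that measure (under 40% early, over 60% late) it is early; where it lies on the way, in per cent of the stretch, is another measure.

How high is the climb? It comes out as a 30.7 kcal/mol barrier in electronic energy above the complex of the two partners at ωB97M-V/def2-TZVP//B3LYP-D3(BJ)/def2-SVP in the gas phase. Beside it stands a 25.2 kcal/mol barrier in electronic energy above the complex of the two partners at B3LYP-D3(BJ)/def2-SVP in the gas phase. The blind forecast of 19.0 kcal/mol for the barrier in electronic energy above the complex of the two partners at B3LYP-D3(BJ)/def2-SVP in the gas phase came out 6.2 kcal/mol too low.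

Do the bonds change together or one after the other? Along the path N4-O1 lags behind O1-O5. I take the two heavy-atom bonds in turn. O1-O5 is half changed at 42% of the stretch of the path in which the bonds change, and N4-O1 is half changed at 58% of that stretch. As for O1-H1, the blind forecast that N4-O1 would change before O1-H1 along the path holds: along the path O1-H1 lags behind N4-O1. The profile: the forecast that the path would run in two stages does not hold: the path runs in one stage.

I go on to the far side of the stretch and look at N4-O1 and H1-O8 once more. At 100% of the stretch of the path in which the bonds change the electronic energy at B3LYP-D3(BJ)/def2-SVP in the gas phase is 5.8 kcal/mol below the complex of the two partners, with N4-O1 at 1.39 Å (bond order 1.11), H1-O8 at 1.04 Å (0.65), O1-H1 at 1.51 Å (0.20), O1-O5 at 2.29 Å (0.02). At 100% of that stretch the path is not yet at its end: the energy there lies 25.2 kcal/mol above the minimum at the product end of the path. The calculation gives a reaction energy in electronic energy between the minima at the two ends of the path at B3LYP-D3(BJ)/def2-SVP in the gas phase that comes to -31.0 kcal/mol.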